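`[Pd+:3](<-[OH:1][B-:2]([OH:7])([c:5]1cccs1)[OH:8])([c:6]1c[nH]c(c1/C=C/C(=O)[NH:9]c1ccccc1)C(=O)O)<-[P:4](C(C)(C)C)(c1ccccc1-c1ccccc1)C(C)(C)C`

Next to Pd3 sit a phosphine through P4, a pyrrole ring through C6, and a hydroxyl oxygen, O1, that also holds B2. That boron carries the hydroxyl groups of O7 and O8 and a thienyl ring, and the pyrrole has an acid arm and an alkenyl amide arm ending in H9 on nitrogen. You asked what it costs the thienyl ring to cross to the metal, and this is the step in question: `[Pd+:3](<-[OH:1][B-:2]([OH:7])([c:5]1cccs1)[OH:8])([c:6]1c[nH]c(c1/C=C/C(=O)[NH:9]c1ccccc1)C(=O)O)<-[P:4](C(C)(C)C)(c1ccccc1-c1ccccc1)C(C)(C)C>>[Pd:3](<-[OH:1][B:2]([OH:8])[OH:7])([c:5]1sccc1)(<-[P:4](C(C)(C)C)(C(C)(C)C)c1ccccc1-c1ccccc1)[c:6]1c(c(C(=O)O)[nH]c1)/C=C/C([NH:9]c1ccccc1)=O` The step is a transmetalation from a bound boronate. P4 belongs to biphenylyl di-tert-butylphosphine. At the start C5 is bound to B2 and already reaches the fourth site on Pd3. The neural network potential OrbMol v2 supplied both geometries and energies.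

The forecaster read Pd3 as a cationic centre whose vacant site, opposite P4, already held the leaning C5. Much of the reorganisation therefore seemed done, with the four-membered ring through O1 in place and an electron-rich thienyl group ready to migrate from its nucleophilic ipso carbon. The forecaster pictured a simple slide of C5 from B2 onto the electrophilic metal, with boron turning from a tetrahedral borate into a neutral trigonal boric acid still held through O1. Cancelling charges looked strongly favourable, though the thienyl group opposite the phosphine and the weak oxygen donor opposite C6 seemed to hand some of that gain back. The tert-butyl groups promised some crowding, and the amide and acid arms looked like spectators. A pre-organised contact complex pointed to a low barrier, and the strong new metal-carbon bond pointed to a clearly exothermic change. The saddle point was placed early to central, with the forming bond only modestly stretched beyond its final value and the breaking bond well stretched.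

The scale is gas-phase electronic energy, from the first minimum. The path crosses a saddle point 5.2 kcal/mol above the start. The path started from one starting conformer. The guess for the barrier, 9.0 kcal/mol, ended up 3.8 kcal/mol too high. The step ends 13.0 kcal/mol below its start, which leaves a return barrier of 18.2 kcal/mol. The guess for end minus start, -14.0 kcal/mol, ended up 1.0 kcal/mol too low. The potential was built to copy ωB97M-V in def2-TZVPD.

Now follow the atoms. Pd3-C5 forms and C5-B2 breaks. Pd3-C5 comes to 2.12 Å in the transition structure, against 2.36 Å at the start and 2.04 Å at the end. For the forming bond at the saddle point the forecast came to 2.20 Å, 0.08 Å too long. C5-B2 goes from 1.67 Å at the start to 2.01 Å in the transition state. For the breaking bond at the transition state the guess stood at 1.95 Å, 0.06 Å too short. The angle Pd3-C5-B2 moves from 84° at the start to 81° at the transition state. Around Pd3, C5 faces P4 and O1 faces C6 at the saddle. Pd3-O1 runs from 2.13 Å at the start to 2.16 Å at the saddle. B2-O1 comes to 1.47 Å at the saddle, against 1.53 Å at the start and 1.39 Å at the end. Pd3-P4 moves from 2.31 Å through 2.38 Å at the saddle point to 2.44 Å. Pd3-C6 keeps the value 1.98 Å from start to end. Out on the amide arm, the contacts run this way. H9···O7 reads 4.4 Å at the saddle, against 4.4 Å at the start and 2.1 Å at the end. At the start the contact H9···O8 is 2.0 Å, at the saddle point 2.1 Å, at the end 3.4 Å. The other steps of the cycle were not calculated.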